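Seeing `C/[CH:4]=[NH+:7]/[O-:5].C#[CH:9]>>C#[C:9][O:5][NH:7][CH2:4]C`, the forecaster thought that the price of this step would lie in moving the hydrogen.

Take the drawing piece by piece, the way one reads a scheme before setting anything up. Partner A is `C/[CH:4]=[NH+:7]/[O-:5]`, which bears C4, O5 and N7, and partner B is `C#[CH:9]`, which bears H9 and C9. O5 carries the negative charge as drawn, and N7 carries the positive charge and one hydrogen. O5-C9 forms, which ties the oxygen to the alkyne carbon. H9 leaves C9 and ends up on C4, so C4-H9 forms and C9-H9 breaks. That makes two bonds that form and one that breaks. C4-N7 drops to a single bond. The triple bond is still there in the product, C4 now bears the methyl group and the former H9, and N7 keeps its hydrogen. The reacting atoms C4, H9, C9, O5 and N7 make a ring of five atoms at the transition state.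

The forecaster reasoned that the bond from H9 to the linear alkyne carbon was among the strongest carbon-hydrogen bonds. It reasoned that this bond would have to stretch a good way while the new carbon-oxygen bond was still long. The forecaster argued that the oxygen of partner A should help the contact with C9. It judged that C9 was not activated by any electron-withdrawing group, and that little charge stabilization would be available. The barrier should therefore lie above that of a normal cycloaddition of these two kinds of molecule. Since the hydrogen transfer was the hard part, the forecaster expected C9-H9 to be stretched a good way at the transition state. It expected O5-C9 to be still rather long at that point, with bond formation trailing the hydrogen motion. The forecaster concluded that the transition state would look neither clearly like the reactants nor clearly like the products, and that it would be central.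

In the calculation, the path has a single stage, and the saddle point has a single imaginary frequency of 478i cm-1. Of the stretching of the three forming and breaking bonds in the imaginary mode, C4-H9 makes up 63%.

Now the price of the step. Energies are given in electronic energy at ωB97M-V/def2-TZVP//B3LYP-D3(BJ)/def2-SVP in the gas phase, unless something else is named, and a barrier is counted from the separated molecules. For a first look, the 32.1 kcal/mol of electronic energy to distort partner A, the 17.3 kcal/mol of electronic energy to distort partner B and the electronic interaction energy of -13.2 kcal/mol between them add up to the barrier of 36.2 kcal/mol in electronic energy above the separated molecules at B3LYP-D3(BJ)/def2-SVP in the gas phase. The climb for this step stands at a barrier of 46.5 kcal/mol in electronic energy above the separated molecules at ωB97M-V/def2-TZVP//B3LYP-D3(BJ)/def2-SVP in the gas phase. The blind forecast of 50.0 kcal/mol for the barrier in electronic energy above the separated molecules at ωB97M-V/def2-TZVP//B3LYP-D3(BJ)/def2-SVP in the gas phase lies 3.5 kcal/mol over the calculated value.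

Next come the bonds at the saddle point, starting with the one that has to break. This bond shows C9-H9 at 1.09 Å at the reactant end of the path and C9-H9 at 1.20 Å at the transition state. The forecast of 1.35 Å for C9-H9 is 0.15 Å longer than the calculated value.

The new bond from the oxygen to the alkyne carbon shows O5-C9 at 1.30 Å at the product end of the path and O5-C9 at 1.53 Å at the transition state. The forecast of 1.95 Å for O5-C9 is 0.42 Å longer than the calculated value. For the bond that takes up H9 on C4, the saddle point has C4-H9 at 1.71 Å, and the product end has C4-H9 at 1.11 Å at the product end of the path.

How far has each bond come? The charges are IAO charges and the bond orders are of Wiberg's kind, in the IAO basis, at B3LYP-D3(BJ)/def2-SVP. The bond order of C4-H9 at the transition state, 0.25, is smaller than that of O5-C9, 0.75. O5-C9 has made 63% of its change in bond order at the transition state, while C4-H9 has made 26% of its change in bond order. C9-H9 has made 24% of its change in bond order. The forecast that O5-C9 formation would trail the hydrogen motion does not hold: by bond order, O5-C9 is ahead. Across the reacting bonds, the three forming and breaking bonds have made 38% of their change in bond order on average. The blind forecast that the transition state would be central does not hold: this is an early transition state.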